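I begin with the reaction as drawn: `CS/[CH:6]=[CH:8]/[CH:4]=[CH2:9].CCC[CH:3]=[O:5]>>CCC[C@H:3]1[CH2:9][CH:4]=[CH:8][C@H:6](SC)[O:5]1`. The diene runs C6, C8, C4, C9. C6 carries a methylthio group. C9 is a methylene end with hydrogens alone. The aldehyde brings C3 and O5, and here C3 carries the propyl group. Now the partner: `[O:5]=[CH:3]c1ccccc1Cl`. The diene stays as it was, and C3 carries a 2-chlorophenyl group. That is the one change. I place it exactly. It sits directly on C3, an atom that gains a bond. Two bonds form, C9-C3 and C6-O5, and a ring of six atoms closes. C3-O5, C6-C8 and C4-C9 drop to single bonds, and C8-C4 rises to a double bond.

What does the swap do to the barrier? Which new bond differs between the two members, the one on C3, the one on O5, or both? I fix my terms before any number: the level is ωB97M-V/def2-TZVP//B3LYP-D3(BJ)/def2-SVP in the gas phase, the energies are given in electronic energy and a barrier is counted from the separated molecules, unless something else is named. The members are compared by their exo transition states, and the endo ones are left out. I turn to the barrier. From the 2-chlorophenyl member to the propyl member the barrier in electronic energy above the separated molecules at ωB97M-V/def2-TZVP//B3LYP-D3(BJ)/def2-SVP in the gas phase goes up by 3.2 kcal/mol, from 20.3 kcal/mol to 23.5 kcal/mol.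

Now the transition states. I need one more convention: the bond orders are of Wiberg's kind, in the IAO basis and the charges are IAO charges, at B3LYP-D3(BJ)/def2-SVP. I start with C9-C3, the new bond on the changed atom. C9-C3 at the transition state of the propyl member, 1.94 Å, is shorter than that bond at the transition state of the 2-chlorophenyl member, 1.98 Å. Then C6-O5, which closes the ring at the sulfur-bearing carbon. C6-O5 at the transition state of the 2-chlorophenyl member, 2.09 Å, is shorter than that bond at the transition state of the propyl member, 2.18 Å.

Which new bond has come further in each member? At the transition state of the propyl member, C6-O5 is less advanced than C9-C3. And at the transition state of the 2-chlorophenyl member, C9-C3 is further along than C6-O5. Where on the path does each saddle point stand? The transition state of the propyl member is early, and the transition state of the 2-chlorophenyl member is central.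

Next I check the charges on the reacting atoms. The two members are about the same in the charge on C9, the charge on C6 and the charge on O5, all at the transition state. For C3 itself, the calculation has C3 with a charge of 0.17 e at the transition state of the propyl member and C3 with a charge of 0.15 e at the transition state of the 2-chlorophenyl member.

Where does the step end? The reaction energy in electronic energy between the separate, relaxed molecules of the two sides at ωB97M-V/def2-TZVP//B3LYP-D3(BJ)/def2-SVP in the gas phase for the 2-chlorophenyl member, -29.1 kcal/mol, and that for the propyl member, -29.7 kcal/mol, are about the same.

One more pair of barriers remains, from the geometry calculations. The barrier in electronic energy above the separated molecules at B3LYP-D3(BJ)/def2-SVP in the gas phase for the 2-chlorophenyl member, 16.0 kcal/mol, is lower than that for the propyl member, 18.5 kcal/mol.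

Which bond distance goes with the barrier in this pair?

In this pair the lower barrier in electronic energy above the separated molecules at ωB97M-V/def2-TZVP//B3LYP-D3(BJ)/def2-SVP in the gas phase goes with the shorter C6-O5 distance at the transition state.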